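We start with the groups as drawn. In the diene `C[C:2](=[CH2:6])[C:5](F)=[CH2:7]` a methyl group sits on C2 and a fluorine on C5, and the methylene ends C6 and C7 are the carbons that react. In the aldehyde `Fc1c(F)c(F)c(C[CH:1]=[O:3])c(F)c1F` the carbonyl atoms are C1 and O3, and the carbon next to C1 bears a pentafluorophenyl group. In the partner of the fluoro member, `FC[CH:1]=[O:3]`, that same carbon bears a fluorine. We write the whole step for the pentafluorophenyl member as `C[C:2](=[CH2:6])[C:5](F)=[CH2:7].Fc1c(F)c(F)c(C[CH:1]=[O:3])c(F)c1F>>C[C:2]1=[C:5](F)[CH2:7][O:3][C@H:1](Cc2c(F)c(F)c(F)c(F)c2F)[CH2:6]1`. C6-C1 and C7-O3 form, and the reacting atoms make a ring of six atoms, endo in both members. The changed group stands on the carbon next to C1, an atom that gains a bond.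

What would this change do? The forecaster reasoned that a fluorine on that carbon would pull strongly on the carbonyl through the sigma framework and sharpen C1 as an electrophile. It reasoned that the pentafluorophenyl ring would pull more weakly across the saturated spacer. The forecaster pictured that ring lying over the diene in the endo approach and expected an attractive contact present only in the transition state. The forecaster concluded that this contact would outweigh the stronger pull of the fluorine. It guessed that the pentafluorophenyl member would have the lower barrier, and it guessed a size for the gap.

The setting, unless another is named: electronic energy, ωB97M-V/def2-TZVP//B3LYP-D3(BJ)/def2-SVP, the gas phase, with a barrier measured from the separated molecules. The blind forecast that the pentafluorophenyl member would have the lower barrier does not hold: the barrier in electronic energy above the separated molecules at ωB97M-V/def2-TZVP//B3LYP-D3(BJ)/def2-SVP in the gas phase for the fluoro member, 23.9 kcal/mol, is lower than that for the pentafluorophenyl member, 27.1 kcal/mol. Concerning the size of the gap, the blind forecast of 2.0 kcal/mol for the gap by which the pentafluorophenyl member would lie below the other, both barriers taken in electronic energy above the separated molecules at ωB97M-V/def2-TZVP//B3LYP-D3(BJ)/def2-SVP in the gas phase, came out 5.2 kcal/mol too large. Stated from one member to the other, the barrier in electronic energy above the separated molecules at ωB97M-V/def2-TZVP//B3LYP-D3(BJ)/def2-SVP in the gas phase of the pentafluorophenyl member lies 3.2 kcal/mol above that of the fluoro member.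

Now we take the two transition states side by side. Bond orders are Wiberg bond orders in the IAO basis and charges are IAO charges, at B3LYP-D3(BJ)/def2-SVP. The group we changed stands next to C1. The bond to ask about next is C6-C1, and we take the charges with it. The two members are about the same in the C6-C1 distance, the charge on C6, the charge on C7, the charge on C1 and the charge on O3, all at the transition state. Then comes C7-O3, where C7-O3 at the transition state of the pentafluorophenyl member, 2.10 Å, is shorter than that bond at the transition state of the fluoro member, 2.14 Å. Each member has its own balance between the two new bonds: C6-C1 is further along than C7-O3 at the transition state of the pentafluorophenyl member, and C6-C1 is further along than C7-O3 at the transition state of the fluoro member. On the position along the path, the transition state is central in both members.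

The path ends at the new ring, and the reaction energy in electronic energy between the separate, relaxed molecules of the two sides at ωB97M-V/def2-TZVP//B3LYP-D3(BJ)/def2-SVP in the gas phase for the fluoro member, -29.1 kcal/mol, and that for the pentafluorophenyl member, -28.3 kcal/mol, are about the same. One further pair of barriers goes on the board: the barrier in electronic energy above the separated molecules at B3LYP-D3(BJ)/def2-SVP in the gas phase for the pentafluorophenyl member, 21.0 kcal/mol, is higher than that for the fluoro member, 16.7 kcal/mol.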